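We put the step on the board: `[Au+:1]<-1(<-[C:5](c2c(ccc(c2)[C@@H]2NC([C@H](c3ccccc23)C)=O)[NH2:2])#[C:4]1C)<-[P:3](C(C)C)(C(C)C)C(C)C>>[Au:1]([C:5]1=[C:4]([NH2+:2]c2ccc([C@H]3c4c(cccc4)[C@@H](C(N3)=O)C)cc21)C)<-[P:3](C(C)C)(C(C)C)C(C)C`. We start at the far end of the structure, at the methyl group on the six-membered lactam ring, which is fused to a benzene ring. We walk around that lactam to the carbon bonded to its nitrogen, and from there we step onto a second benzene ring. This ring holds the amino group N2 para to the lactam carbon. Ortho to the carbon bearing N2 sits the alkyne, with C5 on the ring and C4 carrying a methyl group, and Au1 sits side-on across C5 and C4. At the start Au1 bears triisopropylphosphine. The whole is a cation with one charge, computed without a counterion. Behind both geometries and energies stands the neural network potential OrbMol v2.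

Now we look at which atoms take part. What happens here is the attack of an ortho heteroatom on an aryl alkyne bound to gold. As the drawing has it, C4-N2 forms, and Au1-C4 breaks. At the end of the step, a new five-membered ring holds N2, C4, C5 and two carbons of the benzene ring, with Au1 on C5 and the methyl group on C4. N2 carries the positive charge as drawn.

The drawing leaves us with questions. How far apart are C4 and N2 at the saddle, and how much of its hold on C4 has Au1 given up by then? Does Au1 tighten onto C5, and how does the angle at C5 open? How far does the alkyne stretch? What becomes of the angle at Au1 between P3 and C5? What does the passage cost, and where does it end?

We read the two named bonds first. In the first minimum Au1-C4 is 2.30 Å, at the saddle point 2.88 Å, in the second minimum 3.12 Å. C4-N2 passes from 2.32 Å in the transition structure to 1.53 Å in the second minimum. Next we follow the carbon that keeps the metal. Au1-C5 is 2.28 Å in the first minimum, 2.12 Å at the transition state and 2.07 Å in the second minimum. In the first minimum the angle Au1-C5-C4 is 75°, at the transition state 115°, in the second minimum 132°. In the first minimum C5-C4 is 1.23 Å, at the transition state 1.26 Å, in the second minimum 1.33 Å. At the saddle point the angle P3-Au1-C5 is 167°, in the second minimum 174°.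

With the shapes on the board, we turn to the energies. OrbMol v2 aims to copy ωB97M-V/def2-TZVPD; a small network trained at that level on similar steps corrected its electronic energies. We keep our bookkeeping plain from here. Gas-phase electronic energy is meant, measured from the starting minimum, where nothing else is named. We locate a saddle point 15.7 kcal/mol above the start in electronic energy. One initial conformer stands behind the barrier. Underneath it we write 16.0 kcal/mol as the free energy of activation at 298 K and one atmosphere (low modes after Grimme). The correction enters the electronic energy only, and the thermal terms are the potential's own. The step ends 3.1 kcal/mol below its start in electronic energy. Beside that we note a return barrier of 18.8 kcal/mol in electronic energy. The electronic energies hold no zero-point energy. In free energy at 298 K the end lies at 1.9 kcal/mol against the start.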